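Start with what sits on the reacting atoms in `Fc1cccc([N:2]=[N+:7]=[N-:4])c1.CO[C:5](C)=[CH2:1]>>CO[C@:5]1(C)[N:4]=[N:7][N:2](c2cccc(F)c2)[CH2:1]1`. N2, the azide nitrogen bonded to the ring, carries a phenyl ring with a fluorine meta to the azide. N4 is the bare end nitrogen and N7 is the middle one. On the alkene, C5 bears a methoxy group and a methyl group, and C1 is a plain methylene end.

As drawn, from left to right, this step is a 1,3-dipolar cycloaddition of an azide to an alkene.

N2-C1 and N4-C5 are the two new bonds, so a ring of five atoms closes through C1, C5, N4, N7 and N2. C1-C5 drops to a single bond, and N2-N7 drops to a single bond.

The forecaster reasoned that the methoxy group on C5 would push electron density onto C1 and make this alkene a good partner for the azide. It thought the fluorine would lower the azide's orbitals and narrow the gap somewhat. The forecaster argued that the azide would still have to bend out of line and the alkene would have to pyramidalize, and that the addition should stay sluggish for that reason. For the overall step, the forecaster reasoned that two pi bonds would be traded for two new sigma bonds, so the addition should release energy. It reasoned that repulsion between lone pairs on three neighbouring nitrogens would limit that gain.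

Now for the energies: unless the sentence names something else, read every energy as electronic energy at ωB97M-V/def2-TZVP on geometries from B3LYP-D3(BJ)/def2-SVP in the gas phase and every barrier as measured from the separated molecules. The calculation finds a 26.8 kcal/mol barrier above the separated molecules, in electronic energy at ωB97M-V/def2-TZVP//B3LYP-D3(BJ)/def2-SVP in the gas phase. The blind forecast of 19.0 kcal/mol for the barrier in electronic energy above the separated molecules at ωB97M-V/def2-TZVP//B3LYP-D3(BJ)/def2-SVP in the gas phase was 7.8 kcal/mol too low.

That figure is only the bare electronic one. Next comes a 27.5 kcal/mol barrier above the separated molecules, in electronic energy with zero-point energy at ωB97M-V/def2-TZVP//B3LYP-D3(BJ)/def2-SVP in the gas phase. Enthalpy brings a 27.1 kcal/mol barrier above the separated molecules, in enthalpy at ωB97M-V/def2-TZVP//B3LYP-D3(BJ)/def2-SVP in the gas phase.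

The free energy of activation is the difference in free energy between the saddle point and the separated molecules, the quantity that goes with the rate of the step. The first entry of this kind is a 39.8 kcal/mol barrier above the separated molecules, in free energy (harmonic, 1 atm) at ωB97M-V/def2-TZVP//B3LYP-D3(BJ)/def2-SVP in the gas phase. Handling the low modes differently brings a 40.9 kcal/mol barrier above the separated molecules, in free energy (low modes after Grimme, 1 atm) at ωB97M-V/def2-TZVP//B3LYP-D3(BJ)/def2-SVP in the gas phase. A change of standard state gives a 37.9 kcal/mol barrier above the separated molecules, in free energy (harmonic, 1 M) at ωB97M-V/def2-TZVP//B3LYP-D3(BJ)/def2-SVP in the gas phase. Both changes at once leave a 39.0 kcal/mol barrier above the separated molecules, in free energy (low modes after Grimme, 1 M) at ωB97M-V/def2-TZVP//B3LYP-D3(BJ)/def2-SVP in the gas phase.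

Where does the step lead? The geometry method alone gives a reaction energy that comes to -21.3 kcal/mol between the minima at the two ends of the path, in electronic energy at B3LYP-D3(BJ)/def2-SVP in the gas phase. The path ends with a reaction energy that comes to -27.8 kcal/mol between the minima at the two ends of the path, in electronic energy at ωB97M-V/def2-TZVP//B3LYP-D3(BJ)/def2-SVP in the gas phase. The two sides show a reaction energy that comes to -28.9 kcal/mol between the separate, relaxed molecules of the two sides, in electronic energy at ωB97M-V/def2-TZVP//B3LYP-D3(BJ)/def2-SVP in the gas phase. The blind forecast of -26.0 kcal/mol for the reaction energy in electronic energy between the separate, relaxed molecules of the two sides at ωB97M-V/def2-TZVP//B3LYP-D3(BJ)/def2-SVP in the gas phase was 2.9 kcal/mol too high.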